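Drawn out, the step reads `C[C:8](=[CH2:4])[C:6](F)=[CH2:3].C1CC([CH:9]=[O:1])C1>>C[C:8]1=[C:6](F)[CH2:3][C@H:9](C2CCC2)[O:1][CH2:4]1`. The methylene end C3 stands next to C6, which carries the fluorine. The methylene end C4 stands next to C8, which carries the methyl group. In the other molecule, the carbonyl carbon C9 carries a hydrogen and the cyclobutyl ring, and O1 is the carbonyl oxygen.

As drawn, from left to right, this step is a hetero-Diels-Alder reaction of a diene with a heterodienophile.

Two bonds form: C3-C9 is a new bond and C4-O1 is a new bond. C6-C8 rises to a double bond, C3-C6 drops to a single bond, C8-C4 drops to a single bond, and C9-O1 drops to a single bond. The product ring has six members. In the calculation, the reacting atoms form a ring of six atoms at the transition state, and its shape is endo, with the cyclobutyl group as the reference group.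

How high is the saddle point of this step? From which starting point is that height counted? What do other levels make of the same structures?

What follows is electronic energy at ωB97M-V/def2-TZVP on geometries from B3LYP-D3(BJ)/def2-SVP in the gas phase, with each barrier counted from the separated molecules, wherever nothing else is named. In the calculation, the two molecules have to cross a 24.1 kcal/mol barrier in electronic energy above the separated molecules at ωB97M-V/def2-TZVP//B3LYP-D3(BJ)/def2-SVP in the gas phase.

Two partners offer two starting points: the separated molecules and the complex that they form. The second starting point brings a 27.0 kcal/mol barrier in electronic energy above the complex of the two partners at ωB97M-V/def2-TZVP//B3LYP-D3(BJ)/def2-SVP in the gas phase.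

How far apart do the two starting points lie at the level of the geometries? Counted from the complex of the two partners the barrier in electronic energy at B3LYP-D3(BJ)/def2-SVP in the gas phase is 5.2 kcal/mol higher than counted from the separated molecules. The depth of the complex is no sharp number here: in a double-zeta basis close partners borrow each other's basis functions, and that lowers both the complex and the transition state by a few kcal/mol against the separated molecules.

Now the level of theory. What do other methods give for this saddle point? Level after level on the same structures (the saddle point and the minima on both sides, from B3LYP-D3(BJ)/def2-SVP), the barrier in electronic energy above the separated molecules in the gas phase reads 18.3 kcal/mol at B3LYP-D3(BJ)/def2-SVP, 23.5 kcal/mol at M06-2X/6-311+G(d,p), 16.0 kcal/mol at PBE0-D3(BJ)/def2-SVP, 21.1 kcal/mol at ωB97X-D/def2-SVP and 24.1 kcal/mol at ωB97M-V/def2-TZVP.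

Each of three methods can also be set directly against the level of the geometries. Taking them in turn, in electronic energy in the gas phase, the change from B3LYP-D3(BJ)/def2-SVP to M06-2X/6-311+G(d,p)//B3LYP-D3(BJ)/def2-SVP raises the barrier, counted from the separated molecules, by 5.2 kcal/mol. Next, in electronic energy in the gas phase, the change from B3LYP-D3(BJ)/def2-SVP to PBE0-D3(BJ)/def2-SVP//B3LYP-D3(BJ)/def2-SVP lowers the barrier, counted from the separated molecules, by 2.3 kcal/mol. Then, in electronic energy in the gas phase, the change from B3LYP-D3(BJ)/def2-SVP to ωB97X-D/def2-SVP//B3LYP-D3(BJ)/def2-SVP raises the barrier, counted from the separated molecules, by 2.8 kcal/mol.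

What does a continuum around the molecules do to the barrier? Four treatments come last. At B3LYP-D3(BJ)/def2-SVP, in electronic energy, a conductor-like polarizable continuum model of acetonitrile in place of the gas phase raises the barrier, counted from the separated molecules, by 1.3 kcal/mol. Next, at B3LYP-D3(BJ)/def2-SVP, in electronic energy, the SMD (solvation model based on density) continuum model of acetonitrile in place of the gas phase moves the barrier, counted from the separated molecules, by 0.9 kcal/mol: the two values count as about the same. Then, at B3LYP-D3(BJ)/def2-SVP, in electronic energy, a conductor-like polarizable continuum model of toluene in place of the gas phase moves the barrier, counted from the separated molecules, by 0.7 kcal/mol: the two values count as about the same. Finally, at B3LYP-D3(BJ)/def2-SVP, in electronic energy, the SMD (solvation model based on density) continuum model of toluene in place of the gas phase moves the barrier, counted from the separated molecules, by 0.8 kcal/mol: the two values count as about the same.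

Where does the step lead?

The step has a reaction energy that comes to -24.3 kcal/mol in electronic energy between the minima at the two ends of the path at ωB97M-V/def2-TZVP//B3LYP-D3(BJ)/def2-SVP in the gas phase.

The step shows a reaction energy that comes to -22.2 kcal/mol in electronic energy between the minima at the two ends of the path at B3LYP-D3(BJ)/def2-SVP in the gas phase.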